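On seeing `[NH:7]=[CH2:9]` and `O=[C:5](O)[NH2:1]`, the forecaster thought of an insertion of the imine into the bond between the amino nitrogen and the carbonyl carbon. The drawn structures say what has to change to reach `O=[C:5](O)[NH:7][CH2:9][NH2:1]`. C9-N1 forms and N7-C5 forms. C5-N1 breaks. C9-N7 drops to a single bond. The reacting atoms form a ring of four atoms at the transition state.

What would one need to know to put a height on this? The forecaster reasoned that closing so small a ring with no helper molecule should be costly. It thought that the amino group would have to give up its conjugation with the carbonyl group in order to reach C9, and that this should add to the cost. The forecaster argued that polarity would pull the other way. In the forecaster's view the lone pair on N7 should attack C5 readily, and the imine carbon would then become a target for N1. The forecaster pictured a saddle point with a tetrahedral C5. It expected N7-C5 to be largely made there and C5-N1 to be stretched but not gone. The forecaster judged that one bond would be advanced, one in between and one behind, and it concluded that the transition state should be called central. For the height, the forecaster assumed the range it thought usual for four-centre additions with no proton moved, and it guessed that contacts between the two reactants would take a little off.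

The energies are electronic energies at B3LYP-D3/TZVP in the gas phase, each side as the set optimised it, each molecule on its own: the energies and the saddle point come from the RGD1 data set, which assigned the saddle point to this reaction with a trained classifier and reports no path followed from it at a DFT level. Ours are the bond orders (Wiberg, IAO basis) and the IAO charges, at B3LYP-D3(BJ)/def2-SVP on the set's geometries.

How close have the ring atoms come at the saddle point? Begin with the new bond to the carbonyl carbon: the optimised structure has N7-C5 at 1.89 Å at the transition state. On that distance, the forecast of 1.55 Å for N7-C5 came out 0.34 Å too short. What of the bond that must break? The same geometry shows C5-N1 at 1.56 Å. The forecast of 1.65 Å for C5-N1 came out 0.09 Å too long, which counts as a hit. The remaining new bond completes the ring, with C9-N1 at 1.83 Å.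

Lengths alone do not say how much bonding there is. The bond orders supply that: a C9-N1 bond order of 0.55, an N7-C5 bond order of 0.44 and a C5-N1 bond order of 0.79. The imine bond itself carries a C9-N7 bond order of 1.37. Each value has to be set against what that bond is in the reactants and in the product. For the two forming bonds, C9-N1 has made 53% of its change in bond order at the transition state, and N7-C5 has made 37% of its change in bond order. For the breaking one, C5-N1 has made 33% of its change in bond order. The forecaster's guess that N7-C5 would be the advanced bond does not hold: C9-N1 is further along. On average the three forming and breaking bonds stand at 41% of their change in bond order. Where the saddle point stands between the two sides: the blind forecast that the transition state would be central holds: the saddle point is central.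

How do the two sides compare in energy? The calculation finds a -27.9 kcal/mol reaction energy. The way back from the product has a reverse barrier of 68.8 kcal/mol above the product. How high is the forward climb? It comes out as a barrier above the separate reactants that comes to 41.0 kcal/mol. Against that number, the blind forecast of 42.0 kcal/mol for the barrier came out 1.0 kcal/mol too high, which counts as a hit. A second calculation, at the more reliable ωB97M-V/def2-TZVP//B3LYP-D3(BJ)/def2-SVP and with each molecule at its lowest located minimum, gives this step a forward barrier of 49.1 kcal/mol.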